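What can be read off the drawing before any number is asked for? The reactant `CC(C)(C)[C:1]([CH2:8][O:5][CH:2]=[CH2:9])=[CH2:6]` carries a tert-butyl group on C1. C1 is double-bonded to the methylene C6 and single-bonded to the methylene C8, and C8 is bound to the oxygen O5. On the other side of O5 stands a vinyl group, C2 with its terminal methylene C9. The product is `CC(C)(C)[C:1](=[CH2:8])[CH2:6][CH2:9][CH:2]=[O:5]`. Comparing the two drawings gives the list of changes. C9-C6 forms. O5-C8 breaks. C2-O5 rises to a double bond and C8-C1 rises to a double bond. C9-C2 drops to a single bond and C1-C6 drops to a single bond. The six reacting atoms close a ring at the transition state, and its shape is a chair.

What would one say about the course of this step from the structures alone? The forecaster reasoned that the tert-butyl group lies outside the ring of reacting atoms and should have little electronic influence on the barrier. It reasoned that a carbonyl group replaces a carbon-carbon double bond, so the step should release much energy and the transition state should be early. The forecaster judged the carbon-oxygen bond to be the weaker and more polarized of the two, and it expected that bond to change before the new carbon-carbon bond. The forecaster pictured a path that would run in one stage through one transition state. For the height, it expected the value typical of an unactivated ether of this kind with a simple alkyl substituent.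

Each of these points needs a number, and a number needs its conventions. On the energies: what follows is electronic energy at B3LYP-D3(BJ)/def2-SVP in the gas phase wherever nothing else is named, with each barrier counted from the minimum at the reactant end of the path. On the bonds: by bond order is meant the Wiberg bond order in the IAO basis.

The place to look is the top of the path, and the things to check there are the lengths and bond orders at the two ends of the ring of reacting atoms. In the calculation, 41% into the stretch of the path in which the bonds change, the electronic energy at B3LYP-D3(BJ)/def2-SVP in the gas phase stands at 26.8 kcal/mol above the minimum at the reactant end of the path; C9-C6 is 2.35 Å long (bond order 0.31), O5-C8 is 1.94 Å long (0.43). How high is that summit as a barrier? The path's own level yields a barrier in electronic energy above the minimum at the reactant end of the path at B3LYP-D3(BJ)/def2-SVP in the gas phase that comes to 26.8 kcal/mol. A single-point energy on the same geometry puts beside it a barrier in electronic energy above the minimum at the reactant end of the path at ωB97M-V/def2-TZVP//B3LYP-D3(BJ)/def2-SVP in the gas phase that comes to 32.1 kcal/mol. As to the height, the blind forecast of 28.0 kcal/mol for the barrier in electronic energy above the minimum at the reactant end of the path at B3LYP-D3(BJ)/def2-SVP in the gas phase was 1.2 kcal/mol too high, which counts as a hit.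

Where on the path does this summit stand? Regarding its position, the blind forecast that the transition state would be early does not hold: judged by how far the bond changes have come, the transition state is central.

What remains to be known is how things stand on the product side of the summit. The same distances and bond orders are the ones to read there, along with the energy. The computed path shows that 75% into the stretch of the path in which the bonds change, the electronic energy at B3LYP-D3(BJ)/def2-SVP in the gas phase stands at 13.8 kcal/mol above the minimum at the reactant end of the path; C9-C6 is 1.95 Å long (bond order 0.74), O5-C8 is 2.25 Å long (0.11).

Which of the two bonds moves ahead of the other? Two markers speak to this: O5-C8 reaches half of its change at 38% of the stretch of the path in which the bonds change, and C9-C6 reaches half of its change at 55% of that stretch. Turning to the sequence: the blind forecast that O5-C8 would change before C9-C6 along the path has the numbers leaning for it: they put O5-C8 ahead, though not by enough on every measure for a firm call.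

Does anything interrupt the path between its two ends? The forecast that the path would run in one stage holds: along the path the bonds change in one stage.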